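`CC(=O)O[c:10]1[cH:3]cc[c:11]([O:2][CH2:7][CH:1]=[CH2:4])[cH:6]1`

One swap: the group on C10 of the aryl allyl ether is acetoxy in `[CH2:4]=[CH:1][CH2:7][O:2][c:11]1cc[cH:3][c:10](OC(C)=O)[cH:6]1` and methylthio in `[CH2:4]=[CH:1][CH2:7][O:2][c:11]1cc[cH:3][c:10](SC)[cH:6]1`. In both, the allyl chain hangs on O2, and O2 sits on C11. C6 lies between C10 and C11. C10 gains no bond and loses none, but it stands right next to C6, the ring carbon that takes the new bond C6-C4. O2-C7 breaks in the same step, on the C11 side. At the transition state, six of the labelled atoms form a chair in both members, and the varied group stays outside that ring.

Open questions for later me: what does the swap do to the barrier, what happens at C6, and which of the two bonds is further on? Convention for these notes: barriers are counted from the reactant at its lowest located minimum; unless something else is named they are given in electronic energy, in the gas phase, at ωB97M-V/def2-TZVP//B3LYP-D3(BJ)/def2-SVP. On the barrier, going from the acetoxy member to the methylthio member lowers the barrier in electronic energy above the reactant at its lowest located minimum at ωB97M-V/def2-TZVP//B3LYP-D3(BJ)/def2-SVP in the gas phase by 1.1 kcal/mol, from 39.1 kcal/mol to 38.0 kcal/mol.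

Now the transition states. For everything from here on, charges are IAO charges and bond orders are Wiberg bond orders in the IAO basis, at B3LYP-D3(BJ)/def2-SVP. C6 is the reacting atom beside the swapped group, so start there. What charge does it carry? In the calculation, the charge on C6 at the transition state of the methylthio member, -0.16 e, is more positive than that at the transition state of the acetoxy member, -0.19 e.

Next, the bond being made and the bond being broken. Which of C6-C4 and O2-C7 has come further in each member? Member by member: O2-C7 is further along than C6-C4 at the transition state of the acetoxy member, and at the transition state of the methylthio member, O2-C7 is further along than C6-C4. On the remaining measures, the two members are about the same in the mean share of their change in bond order that the two forming and breaking bonds have made, the charge on O2, the charge on C7, the charge on C4 and the synchronicity, all at the transition state. Along the path, the transition state is central in both members.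

Where does the step end? In each product, O2 is a carbonyl oxygen on C11, C6 carries a hydrogen and the allyl chain through C4, the allyl double bond has moved from C1-C4 to C1-C7, and C3-C10 is a ring double bond. For these two products, the reaction energy in electronic energy between the separate, relaxed molecules of the two sides at ωB97M-V/def2-TZVP//B3LYP-D3(BJ)/def2-SVP in the gas phase for the acetoxy member, 7.0 kcal/mol, and that for the methylthio member, 6.1 kcal/mol, are about the same.

The geometry level has its own pair of barriers: the barrier in electronic energy above the reactant at its lowest located minimum at B3LYP-D3(BJ)/def2-SVP in the gas phase for the methylthio member, 32.2 kcal/mol, is lower than that for the acetoxy member, 33.5 kcal/mol.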